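`CCC[C:3]#[N+:2][CH-:7][C:10]1=[C:8]([CH3:1])CCC1>>CCC/[CH:3]=[N:2]/[CH:7]=[C:10]1/CCC[C:8]1=[CH2:1]`

`FC(F)(F)[C:3]#[N+:2][CH-:7][C:10]1=[C:8]([CH3:1])CCC1>>FC(F)(F)/[CH:3]=[N:2]/[CH:7]=[C:10]1/CCC[C:8]1=[CH2:1]`

Each of the two reactions drawn here, read from left to right, is a [1,6] shift of hydrogen from a methyl group, cis to the dipole on the far carbon of the vinyl group, to the nitrile carbon of a C-vinyl nitrile ylide, giving a 2-azatriene.

The single change between the two structures stands on C3: the propyl member carries a propyl group on that atom, the trifluoromethyl member a trifluoromethyl group. The rest of the two reactants is drawn alike. C3 is triply bonded to N2, which bears a formal positive charge; N2 is joined to C7, which bears a formal negative charge and one hydrogen. C7 is attached to C10, a carbon of a five-membered ring, and C10 is doubly bonded to the neighbouring ring carbon C8, which bears the methyl carbon C1. In both reactions the H1-C1 bond breaks and the H1-C3 bond forms. C1-C8 rises to a double bond, C10-C7 rises to a double bond, and C8-C10 drops to a single bond. The varied group sits on C3, an atom that gains a bond. Each product keeps the five-membered ring, now with a methylene end at C8 and a double bond from C10 out to C7. C7 remains joined to N2, and N2 is doubly bonded to C3, which bears the former H1 and the propyl or trifluoromethyl group. Neither product carries a formal charge.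

All barriers here come from one level, B3LYP-D3(BJ)/def2-SVP, in the gas phase; one set of geometries, from B3LYP-D3(BJ)/def2-SVP, serves both kinds of energy, and the harmonic frequencies come from there too; which barrier is the lower is said only for gaps over 1.0 kcal/mol; the two barriers have the same kind of zero: the reactant at its lowest located minimum; for the free energies every molecule counts as an ideal gas at 1 atm and 298.15 K.

In electronic energy the barrier is 14.1 kcal/mol for the propyl member and 15.5 kcal/mol for the trifluoromethyl member: the two lie 1.4 kcal/mol apart, and the propyl member has the lower barrier.

For the propyl member the barrier in free energy is 14.0 kcal/mol, for the trifluoromethyl member it is 15.1 kcal/mol; the propyl member's is the lower by 1.1 kcal/mol.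

With the change of the kind of energy the propyl member's barrier moves by -0.1 kcal/mol and the trifluoromethyl member's by -0.4 kcal/mol; the gap, the trifluoromethyl member's barrier less the propyl member's, goes from +1.4 kcal/mol to +1.1 kcal/mol: a move of 0.3 kcal/mol.

Across 123 counted pairs of 113 reactions in this class, a single barrier moves by a median of 0.7 kcal/mol, the gap of a pair by a median of 0.3 kcal/mol, signs left aside; eight of ten gaps stay within 0.8 kcal/mol; taken over the 40 pairs whose gap is called in electronic energy: the same order in free energy in 30, the other order in none, too close to call in 10; this pair is one of those counted.

If a further pair of this class is in question, carry the gap over from electronic energy to free energy unchanged and allow 0.8 kcal/mol, which covers eight cases of ten; a barrier by itself moves by 0.7 kcal/mol in the median, at least twice as far as a gap (0.3 kcal/mol); these numbers leave aside how near the harmonic treatment comes to the truth.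

The gap of this pair moves by 0.3 kcal/mol, which lies within the 0.8 kcal/mol that covers eight cases of ten; and the order stands: the lower barrier is the propyl member's in electronic energy and in free energy.

How often such an estimate holds was counted on some computed cases of the class; for further cases it may hold less often.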